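Let's read this step together, starting from the drawing: `O=c1o[cH:1][cH:7][cH:9][cH:6]1.CN(C)[CH:8]=[CH2:3]>>CN(C)[C@@H:8]1[C@H:6]2C(=O)O[C@H:1]([CH:7]=[CH:9]2)[CH2:3]1`. What sits on the reacting atoms? In the six-membered ring, C1 carries the ring oxygen, and C6 stands next to the carbonyl carbon. On the alkene, C8 carries the dimethylamino group, and C3 is a methylene end. C1 and C6 are linked through C7 and C9, so the alkene bridges the ring across those two atoms.

What has to change? Two bonds form, C6-C8 and C1-C3. So the carbon with the dimethylamino group meets the carbon next to the carbonyl, and the methylene end meets the carbon on the ring oxygen. C8-C3 drops to a single bond, C9-C7 rises to a double bond, and C6-C9 and C7-C1 each drop to a single bond.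

As drawn, from left to right, this step is a Diels-Alder reaction of a 2-pyrone with an alkene.

Now you have three open questions. How high is the barrier? How does that number move for one and the same saddle point? And where does the step lead?

Let's fix our terms for the energies: the level is ωB97M-V/def2-TZVP//B3LYP-D3(BJ)/def2-SVP in the gas phase, the energies are given in electronic energy and a barrier is counted from the separated molecules, unless something else is named. For this saddle point, the calculation finds a barrier of 16.4 kcal/mol in electronic energy above the separated molecules at ωB97M-V/def2-TZVP//B3LYP-D3(BJ)/def2-SVP in the gas phase.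

Now take the second question. Level after level on the same structures (the saddle point and the minima on both sides, from B3LYP-D3(BJ)/def2-SVP), the barrier in electronic energy above the separated molecules in the gas phase reads 10.8 kcal/mol at B3LYP-D3(BJ)/def2-SVP, 11.0 kcal/mol at PBE0-D3(BJ)/def2-TZVP, 16.1 kcal/mol at ωB97X-D/def2-TZVP and 16.4 kcal/mol at ωB97M-V/def2-TZVP. What does each shift come to? With B3LYP-D3(BJ)/def2-SVP as the reference, PBE0-D3(BJ)/def2-TZVP//B3LYP-D3(BJ)/def2-SVP moves the barrier, counted from the separated molecules, by no more than 0.2 kcal/mol, in electronic energy in the gas phase: the two values count as about the same. Next, with B3LYP-D3(BJ)/def2-SVP as the reference, ωB97X-D/def2-TZVP//B3LYP-D3(BJ)/def2-SVP gives a barrier, counted from the separated molecules, that is 5.3 kcal/mol higher, in electronic energy in the gas phase.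

Where does the step lead, then? The step has a reaction energy of -17.0 kcal/mol in electronic energy between the minima at the two ends of the path at ωB97M-V/def2-TZVP//B3LYP-D3(BJ)/def2-SVP in the gas phase. It also shows a reaction energy of -10.1 kcal/mol in electronic energy between the minima at the two ends of the path at B3LYP-D3(BJ)/def2-SVP in the gas phase.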